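`F[C:3]1=[C:5](Cl)[C:6](=[O:7])[C:10](=[O:1])[O:9]1`

Look at the ring on the left of the arrow. It has five members, four carbons and one oxygen, O9; C3 carries a fluorine, C5 next to it carries a chlorine, and C6 and C10 each carry a carbonyl oxygen, O7 and O1. C3 and C5 are joined by the one carbon-carbon double bond of the ring. C10 stands between the ring oxygen O9 and the carbonyl carbon C6.

Here is the step as drawn: `F[C:3]1=[C:5](Cl)[C:6](=[O:7])[C:10](=[O:1])[O:9]1>>[O+:1]#[C-:10].F[C:3](=[O:9])[C:5](Cl)=[C:6]=[O:7]`.

What goes in and what comes out? One molecule goes in and two come out, `[C-:10]#[O+:1]` and `[O:7]=[C:6]=[C:5](Cl)[C:3](=[O:9])F`, with no atom added or taken away. Which bonds must go? Watch C10. Two bonds break, O9-C10 and C10-C6, and the ring opens. What is left on C10? Only O1, and C10-O1 rises to a triple bond: this pair of atoms is carbon monoxide.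

Now walk along the open chain that remains. O9 has C3 as its one neighbour, and O9-C3 rises to a double bond. C3 keeps its fluorine and is now the carbon of an acyl fluoride. The double bond of the ring has to give way: C5-C3 drops to a single bond, and C6-C5 rises to a double bond. C5 keeps its chlorine. And C6? It holds C5 and O7 and nothing else, with a double bond to each: that is a ketene. C6-O7 is drawn double on both sides of the arrow. The bonds to the fluorine and the chlorine appear unchanged in the drawing.

How high is the pass to all this?

Each number in a solvent rests on single points at the gas-phase geometries, in electronic energy at B3LYP-D3(BJ)/def2-SVP, and is set against the gas phase; the barrier is counted from the minimum at the reactant end of the path; up to 0.5 kcal/mol counts as about the same. For this step the calculation gives a barrier of 17.0 kcal/mol in the gas phase. For acetonitrile, the conductor-like model raises the barrier by 1.4 kcal/mol; SMD raises it by 2.2 kcal/mol. For toluene, the conductor-like model raises the barrier by 0.7 kcal/mol; SMD raises it by 1.3 kcal/mol. Acetonitrile leaves the barrier 0.7 kcal/mol above where toluene leaves it, both in the conductor-like model. By charge is meant the IAO charge. The labelled atoms are the atoms of the ring and the two carbonyl oxygens, and the bonds that change at them are O9-C10, C10-C6, O9-C3, C10-O1, C6-C5, C5-C3 and C6-O7. Signs aside, the labelled atoms bear about as much charge at the transition state as at the reactant end of the path. Of every 100 steps computed alike whose labelled atoms bear about as much charge, signs aside, at the transition state, acetonitrile in the conductor-like model lowers the barrier in 51, leaves it about the same in 33 and raises it in 16: this step is one of the 16 with the higher barrier; in SMD acetonitrile raises this step's barrier.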